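Which bonds have to be made and broken in `CCC[C@H:7]([CH3:9])[S@:6](C)=[O:4]>>CCC[CH:7]=[CH2:9].C[S:6][OH:4]`, and what barrier does this step have? The step drawn here, read from left to right, is a sulfoxide syn elimination. H9-O4 has to form, while H9-C9 and C7-S6 have to break, S6-O4 drops from a double to a single bond, and C9-C7, drawn as a single bond on the left, rises to a double bond. The one reactant is an open-chain molecule with no ring in it. Its sulfur atom, S6, carries three groups as drawn: a methyl group, the oxygen O4 on a double bond, and the secondary carbon C7. C7 carries one hydrogen, a propyl chain, S6 and C9. C9 is a methyl carbon, and H9 is one of its three hydrogens; the other two stay on it. O4 is terminal: it is bonded to S6 alone and carries no hydrogen. Read along the bonds of the reactant, the reacting atoms make an open chain, H9, C9, C7, S6, O4, and the new bond H9-O4 joins its two ends. The methyl group on S6 and the propyl chain on C7 take part in no bond change as drawn. C7 and S6 are both drawn with a defined configuration, and no atom in any of the three structures carries a formal charge. One molecule gives two. The first is a terminal alkene, where C7 now bears a hydrogen and the propyl chain, and C9 is a methylene end. The second is a sulfenic acid, where S6 bears the methyl group and O4, and O4 bears the former H9. Neither C7 nor S6 is a stereocentre any more. B3LYP-D3(BJ)/def2-SVP, gas phase, for energies, geometries and harmonic frequencies alike; in this class one molecule passes through the saddle point, and both barriers count from the reactant at its lowest located minimum. Vibrations keep half a quantum each even at absolute zero: the zero-point energy; its change on the way to the saddle point goes into the barrier. 23.2 kcal/mol in electronic energy, 19.2 kcal/mol with zero-point energy: a correction of -4.0 kcal/mol. Four in five of 66 counted reactions of the class show a correction from -4.3 kcal/mol to -3.6 kcal/mol, median -4.0 kcal/mol. Taking 4.0 kcal/mol off the electronic barrier of each of these reactions gave the one with zero-point energy to within 0.4 kcal/mol in at least four cases in five: the margin to keep. Here: 23.2 kcal/mol less 4.0 kcal/mol leaves 19.2 kcal/mol, against 19.2 kcal/mol computed: 0.0 kcal/mol apart, inside the margin. B3LYP-D3(BJ)/def2-SVP puts this step's electronic barrier too low: on the same geometries ωB97M-V/def2-TZVP gives 35.3 kcal/mol.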